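In `O=C1CC[N+:1](=[CH2:3])[N-:2]1` an exocyclic methylene, C3, is double-bonded to the ring nitrogen N1, which bears the formal positive charge. The neighbouring ring nitrogen N2 bears the formal negative charge and sits next to the carbonyl group of the ring. The partner `C[C:9]#[C:6]c1cccc(Cl)c1` is an internal alkyne: C6 bears the chlorinated aryl ring and C9 bears a methyl group. Neither alkyne carbon carries a hydrogen.

The chain C3, N1, N2 has two ends, and they can meet the two alkyne carbons in two ways. On path 2, drawn as `O=C1CC[N+:1](=[CH2:3])[N-:2]1.C[C:9]#[C:6]c1cccc(Cl)c1>>C[C:9]1=[C:6](c2cccc(Cl)c2)[CH2:3][N:1]2CCC(=O)[N:2]21`, C3-C6 forms and N2-C9 forms, giving `CC1=C(c2cccc(Cl)c2)CN2CCC(=O)N12`. Here the methylene carbon goes to the aryl-bearing carbon and the negatively charged nitrogen goes to the methyl-bearing carbon. On path 1, drawn as `O=C1CC[N+:1](=[CH2:3])[N-:2]1.C[C:9]#[C:6]c1cccc(Cl)c1>>C[C:9]1=[C:6](c2cccc(Cl)c2)[N:2]2C(=O)CC[N:1]2[CH2:3]1`, C3-C9 forms and N2-C6 forms, giving `C[C:9]1=[C:6](c2cccc(Cl)c2)[N:2]2C(=O)CC[N:1]2[CH2:3]1`. Here the pairing is crossed: the methylene carbon goes to the methyl-bearing carbon and N2 goes to the aryl-bearing one. On both paths C3-N1 drops to a single bond and C6-C9 drops from a triple to a double bond.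

From the structures alone the forecaster mistook C3 for the nucleophilic end of the dipole, with the largest share of the highest occupied orbital; in an azomethine imine such as this, that end is the nitrogen N2. On that mistaken premise it reasoned that N2 beside the carbonyl group would be the less reactive end. The forecaster expected that conjugation with the aryl ring would polarise the triple bond, with the larger lobe of the empty orbital on C9. It judged that the methyl group would add little to this polarisation. On the forecaster's premises, matching large lobe to large lobe should then pair C3 with C9, as on path 1. The forecaster argued that path 2 would be electronically mismatched. The forecaster expected that path 1 would have the lower barrier, and it guessed a definite size for the gap between the two paths.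

Unless something else is named, barriers are counted from the separated molecules and given in electronic energy, in the gas phase, at ωB97M-V/def2-TZVP//B3LYP-D3(BJ)/def2-SVP. On the order of the two barriers, the blind forecast that path 1 would have the lower barrier does not hold: the barrier in electronic energy above the separated molecules at ωB97M-V/def2-TZVP//B3LYP-D3(BJ)/def2-SVP in the gas phase on path 2, 9.9 kcal/mol, is lower than that on path 1, 11.3 kcal/mol. The blind forecast of 3.0 kcal/mol for the gap by which path 1 would lie below the other, both barriers taken in electronic energy above the separated molecules at ωB97M-V/def2-TZVP//B3LYP-D3(BJ)/def2-SVP in the gas phase, came out 4.4 kcal/mol too large.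

What do the two saddle points look like? The bond orders are of Wiberg's kind, in the IAO basis, at B3LYP-D3(BJ)/def2-SVP. On path 2 the optimised structure has 2.17 Å for C3-C6 and 2.26 Å for N2-C9 at the transition state of path 2, with a synchronicity of 0.85 at the transition state of path 2. On average the two forming bonds stand at 29% of their change in bond order at the transition state of path 2. Path 1 shows 2.10 Å for C3-C9 and 2.49 Å for N2-C6 at the transition state of path 1, with a synchronicity of 0.64 at the transition state of path 1. On average the two forming bonds stand at 27% of their change in bond order at the transition state of path 1, and C3-C9 is further along than N2-C6 at the transition state of path 1.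

With both saddle points in hand, path 2 is favoured over path 1, of the paths computed, and the barrier in electronic energy above the separated molecules at ωB97M-V/def2-TZVP//B3LYP-D3(BJ)/def2-SVP in the gas phase of path 2 lies 1.4 kcal/mol below that of path 1. Only part of the levels tried name that same path. For the level of the geometries themselves, the barrier in electronic energy above the separated molecules at B3LYP-D3(BJ)/def2-SVP in the gas phase on path 1, 5.9 kcal/mol, and that on path 2, 6.0 kcal/mol, are about the same.

What separates the two transition states? On the progress of the forming bonds, the mean share of their change in bond order that the two forming bonds have made at the transition state of path 1, 27%, and that at the transition state of path 2, 29%, are about the same. On the balance between the two forming bonds, the synchronicity at the transition state of path 2, 0.85, is larger than that at the transition state of path 1, 0.64. The transition state is early in both paths. Turning from the saddle points to the two products, the reaction energy in electronic energy between the separate, relaxed molecules of the two sides at ωB97M-V/def2-TZVP//B3LYP-D3(BJ)/def2-SVP in the gas phase on path 1, -56.2 kcal/mol, is higher than that on path 2, -58.7 kcal/mol.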